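`COC[C:4](=O)[O:3]/[CH:9]=[CH:6]\[C:8](C)=[O:5]>>COC[C:4](=O)[O:5]/[C:8](C)=[CH:6]\[CH:9]=[O:3]`

`CC(=O)c1ccc([C:4](=O)[O:3]/[CH:9]=[CH:6]\[C:8](C)=[O:5])cc1>>CC(=O)c1ccc([C:4](=O)[O:5]/[C:8](C)=[CH:6]\[CH:9]=[O:3])cc1`

The pair shown is made of two reactions of a single class: from left to right as drawn, a 1,5-shift of an acyl group between the two oxygens of an enol ester of a 1,3-dicarbonyl compound each time.

The methoxymethyl member and the 4-acetylphenyl member share one frame: a chain of five atoms, O3, C9, C6, C8 and O5, with a methyl group on C8, one hydrogen each on C9 and C6, and an acyl group whose carbonyl carbon is C4. On the left-hand side of each member, O3 is the ester oxygen, bonded to C4 and to the alkene carbon C9, and O5 is the ketone oxygen on C8. On the right-hand side of each member, O5 is the ester oxygen, bonded to C4 and to the alkene carbon C8, and O3 is the aldehyde oxygen on C9. The new bond is O5-C4, and O3-C4 is lost. C8-C6 rises to a double bond, and C9-O3 rises to a double bond. O5-C8 drops to a single bond, and C6-C9 drops to a single bond. The one group that is changed stands on C4. In the methoxymethyl member it is the methoxymethyl group, attached through its methylene carbon. In the 4-acetylphenyl member it is the 4-acetylphenyl group, attached through a ring carbon, with the acetyl group at the ring position opposite that carbon. On both sides of each member this group sits directly on C4, an atom whose bonds change; C4 links it to O3 on the left-hand side and to O5 on the right-hand side.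

Right-hand side less left-hand side, taken between the reactant and the product, each at its lowest located minimum: that is either member's reaction energy; structures are not part of the comparison: reactants and products are the gas-phase ones in both media; the reaction energies compared are electronic ones, from the single level B3LYP-D3(BJ)/def2-SVP; a difference of 1.0 kcal/mol or less is too close to call; above that, the lower reaction energy is the more negative or less positive one. The reaction energies in the gas phase are 0.4 kcal/mol (the methoxymethyl member) and 3.5 kcal/mol (the 4-acetylphenyl member); the two differ by 3.1 kcal/mol, with the methoxymethyl member the lower. The methoxymethyl member's reaction energy in a conductor-like polarizable continuum model of acetonitrile amounts to 0.7 kcal/mol, the 4-acetylphenyl member's to 4.2 kcal/mol: a difference of 3.5 kcal/mol, and the methoxymethyl member lies lower. Subtracting the methoxymethyl member's reaction energy from the 4-acetylphenyl member's gives the energy of a formal exchange: the 4-acetylphenyl member's reaction forwards, the methoxymethyl member's backwards. As the medium changes, the methoxymethyl member's reaction energy shifts by +0.3 kcal/mol, the 4-acetylphenyl member's by +0.7 kcal/mol; that takes the difference from +3.1 kcal/mol to +3.5 kcal/mol: a change of 0.4 kcal/mol. Within the class (292 counted pairs from 222 reactions), 0.3 kcal/mol is the median size of a difference's change, 0.2 kcal/mol that of a reaction energy's shift; in eight pairs out of ten the change is 0.9 kcal/mol or less; a lower member is named in the gas phase in 76 pairs; in the conductor-like model of acetonitrile that member stays lower in 55, gives way in none, and the call is too close in 21; this pair is part of that count. For a pair of the class that was not counted, no correction is applied: the difference in the gas phase is taken over in the conductor-like model of acetonitrile, and eight times out of ten that misses by 0.9 kcal/mol or less; of the 76 ranked pairs the ranking survives in 55; for a single reaction energy the median shift, 0.2 kcal/mol, is not above the 0.3 kcal/mol by which a difference changes; agreement between the two settings is counted; the accuracy of the continuum model is a separate matter. This pair: a change of 0.4 kcal/mol in the difference, within the 0.9 kcal/mol that covers eight pairs in ten; the ranking is the same both times: the methoxymethyl member lies lower in the gas phase and in the conductor-like model of acetonitrile.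

How often such an estimate holds was counted on some computed cases of the class; for further cases it may hold less often.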